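`ClC(Cl)(Cl)[C:2](=[NH:3])[O:5][CH2:6]/[CH:4]=[CH:8]/C1CCC1`

N3-C8 has to be made and O5-C6 has to be broken in `ClC(Cl)(Cl)[C:2](=[NH:3])[O:5][CH2:6]/[CH:4]=[CH:8]/C1CCC1>>ClC(Cl)(Cl)[C:2]([NH:3][C@H:8](C1CCC1)[CH:4]=[CH2:6])=[O:5]`. As drawn, from left to right, this step is a [3,3]-sigmatropic rearrangement of an allylic imidate to an amide (the Overman type). On the left stands the imidate `[NH:3]=[C:2]([O:5][CH2:6]/[CH:4]=[CH:8]/C1CCC1)C(Cl)(Cl)Cl`. Its C2 carries a trichloromethyl group, a double bond to N3 and a single bond to O5, and N3 bears one hydrogen. O5 is joined to the methylene carbon C6, and C6 is joined to C4. C4 and C8 share a trans double bond, each with one hydrogen, and C8 also carries a cyclobutyl group, a saturated ring of four carbons. On the right stands the amide `[CH2:6]=[CH:4][C@H:8]([NH:3][C:2](=[O:5])C(Cl)(Cl)Cl)C1CCC1`, a trichloroacetamide with one hydrogen on its nitrogen N3. C2-O5 rises to a double bond, giving the carbonyl group of the amide, and N3-C2 drops to a single bond. C6-C4 rises to a double bond and C4-C8 drops to a single bond, giving a vinyl group with C6 as its methylene end. C8 is a stereocentre in the product, drawn as one enantiomer, and it bears N3, C4, the cyclobutyl group and one hydrogen. One set of geometries, optimised at B3LYP-D3(BJ)/def2-SVP, serves both levels; reaction energies are differences between the reactant and the product, each at its lowest located minimum; all energies are electronic energies in the gas phase. At B3LYP-D3(BJ)/def2-SVP this step's reaction energy is -20.7 kcal/mol; at B3LYP-D3(BJ)/def2-TZVP it is -18.2 kcal/mol: a shift of +2.5 kcal/mol. Among the 279 steps counted for this class, the median shift is +1.6 kcal/mol and eight of ten fall between +0.6 kcal/mol and +2.5 kcal/mol; this step, one of those counted, lies at the upper end of that span. Given a further step of the class, add 1.6 kcal/mol to its reaction energy at B3LYP-D3(BJ)/def2-SVP to estimate the one at B3LYP-D3(BJ)/def2-TZVP, usually to within 1.0 kcal/mol (how far that span reaches from its median); what the margin covers is the shift's spread among the counted steps, not the error of either level. Worked on this step, -20.7 kcal/mol plus 1.6 kcal/mol makes -19.1 kcal/mol; at B3LYP-D3(BJ)/def2-TZVP the calculation gives -18.2 kcal/mol, a gap of 0.9 kcal/mol, inside the margin.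

How often such an estimate holds was counted on some computed cases of the class; for further cases it may hold less often.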